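`CCC[C@@:9]1(C)[CH:7]=[CH:4][C:3]1=O`

C9 carries a methyl group and a propyl group and no hydrogen. Its ring neighbours are C3, the carbonyl carbon, and C7, which carries one hydrogen and a double bond to C4; C4 carries one hydrogen too and sits next to the carbonyl. Four carbons make up the ring. The step as drawn: `CCC[C@@:9]1(C)[CH:7]=[CH:4][C:3]1=O>>CCC/[C:9](C)=[CH:7]\[CH:4]=[C:3]=O`. Reading across: C3-C9 breaks, C4-C7 drops to a single bond, C3-C4 rises to a double bond, and C7-C9 rises to a double bond. The oxygen stays on C3, and the methyl and propyl groups stay on C9. As drawn, from left to right, this step is an electrocyclic ring opening of a cyclobutenone to a vinylketene.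

Geometries first: the saddle point and the minima on both sides were optimised at B3LYP-D3(BJ)/def2-SVP, in gas phase, and every other level in these notes is a single point on those geometries. Open questions: how high is the barrier to losing C3-C9, what is the reaction energy, and how far do both numbers differ from level to level?

Convention, to keep straight: barriers are counted from the reactant at its lowest located minimum; unless something else is named they are given in electronic energy, in the gas phase, at B3LYP-D3(BJ)/def2-SVP. At the level of the geometries themselves, the calculation gives a barrier of 27.7 kcal/mol in electronic energy above the reactant at its lowest located minimum at B3LYP-D3(BJ)/def2-SVP in the gas phase. The step as drawn comes with a -6.8 kcal/mol reaction energy in electronic energy between the reactant and the product, each at its lowest located minimum at B3LYP-D3(BJ)/def2-SVP in the gas phase.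

Now the two levels that share a basis set of their own. One of them has a barrier of 28.3 kcal/mol in electronic energy above the reactant at its lowest located minimum at B3LYP/6-31G(d)//B3LYP-D3(BJ)/def2-SVP in the gas phase. Beside that barrier stands a -6.1 kcal/mol reaction energy in electronic energy between the reactant and the product, each at its lowest located minimum at B3LYP/6-31G(d)//B3LYP-D3(BJ)/def2-SVP in the gas phase. Going from B3LYP-D3(BJ)/def2-SVP to B3LYP/6-31G(d)//B3LYP-D3(BJ)/def2-SVP, in electronic energy in the gas phase, moves the barrier, counted from the reactant at its lowest located minimum, by 0.6 kcal/mol, which counts as about the same. The other one yields a barrier of 27.6 kcal/mol in electronic energy above the reactant at its lowest located minimum at B3LYP-D3(BJ)/6-31G(d)//B3LYP-D3(BJ)/def2-SVP in the gas phase. For the reaction, it has a -5.7 kcal/mol reaction energy in electronic energy between the reactant and the product, each at its lowest located minimum at B3LYP-D3(BJ)/6-31G(d)//B3LYP-D3(BJ)/def2-SVP in the gas phase. Going from B3LYP-D3(BJ)/def2-SVP to B3LYP-D3(BJ)/6-31G(d)//B3LYP-D3(BJ)/def2-SVP, in electronic energy in the gas phase, moves the barrier, counted from the reactant at its lowest located minimum, by 0.1 kcal/mol, which counts as about the same.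

Three levels remain, each with a functional of its own. Take the one with its own basis set, then the pair that share one. The saddle point now lies at a barrier of 30.6 kcal/mol in electronic energy above the reactant at its lowest located minimum at M06-2X/6-311+G(d,p)//B3LYP-D3(BJ)/def2-SVP in the gas phase. The product side shows a -4.7 kcal/mol reaction energy in electronic energy between the reactant and the product, each at its lowest located minimum at M06-2X/6-311+G(d,p)//B3LYP-D3(BJ)/def2-SVP in the gas phase. Going from B3LYP-D3(BJ)/def2-SVP to M06-2X/6-311+G(d,p)//B3LYP-D3(BJ)/def2-SVP, in electronic energy in the gas phase, raises the barrier, counted from the reactant at its lowest located minimum, by 2.9 kcal/mol.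

On to the pair. The calculation has a barrier of 29.1 kcal/mol in electronic energy above the reactant at its lowest located minimum at PBE0-D3(BJ)/def2-TZVP//B3LYP-D3(BJ)/def2-SVP in the gas phase. With it goes a -4.1 kcal/mol reaction energy in electronic energy between the reactant and the product, each at its lowest located minimum at PBE0-D3(BJ)/def2-TZVP//B3LYP-D3(BJ)/def2-SVP in the gas phase. Going from B3LYP-D3(BJ)/def2-SVP to PBE0-D3(BJ)/def2-TZVP//B3LYP-D3(BJ)/def2-SVP, in electronic energy in the gas phase, raises the barrier, counted from the reactant at its lowest located minimum, by 1.4 kcal/mol. The last level of the set brings a barrier of 31.4 kcal/mol in electronic energy above the reactant at its lowest located minimum at ωB97M-V/def2-TZVP//B3LYP-D3(BJ)/def2-SVP in the gas phase. For the reaction, I note a -3.1 kcal/mol reaction energy in electronic energy between the reactant and the product, each at its lowest located minimum at ωB97M-V/def2-TZVP//B3LYP-D3(BJ)/def2-SVP in the gas phase. Going from B3LYP-D3(BJ)/def2-SVP to ωB97M-V/def2-TZVP//B3LYP-D3(BJ)/def2-SVP, in electronic energy in the gas phase, raises the barrier, counted from the reactant at its lowest located minimum, by 3.7 kcal/mol.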